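State where the transition state of the reaction `C[N:5]=[N+:3]=[N-:4].C[C:2]#[C:8]c1ccc(C#N)cc1>>C[n:5]1[n:3][n:4][c:8](-c2ccc(C#N)cc2)[c:2]1C` lies on the path and how the new bonds change along it.

The answer starts from the drawn structures. In the azide, N5 carries the methyl group and is doubly bonded to N3, N3 bears the formal positive charge and is doubly bonded to N4, and N4 is the terminal nitrogen with the formal negative charge. In the alkyne, C2 carries a methyl group and C8 carries a benzene ring, and that ring has a cyano group para to C8; C2 and C8 are joined by the triple bond. The labels pair the ends of the two molecules: N5 goes to C2 and N4 goes to C8. Two bonds form, N5-C2 and N4-C8, while N3 stays between N5 and N4. The product is a ring of five atoms, three nitrogens and two carbons. In it, the methyl group of the azide stands on N5 next to the methyl group on C2, and the cyano-bearing benzene ring stands on C8, next to N4.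

As drawn, from left to right, this step is a 1,3-dipolar cycloaddition of an azide to an alkyne.

The level is B3LYP-D3(BJ)/def2-SVP in the gas phase, the energies are given in electronic energy and a barrier is counted from the complex of the two partners, unless something else is named. The charges are IAO charges and the bond orders are of Wiberg's kind, in the IAO basis.

The atoms to watch on the way up are N5, C2, N4 and C8. The point at 24% of the stretch of the path in which the bonds change has an electronic energy at B3LYP-D3(BJ)/def2-SVP in the gas phase of 21.9 kcal/mol above the complex of the two partners, with 2.25 Å for N5-C2 (bond order 0.21), 2.29 Å for N4-C8 (0.21).

Where does the transition state lie? 30% of the stretch of the path in which the bonds change lies before the transition state. How far have the two forming bonds come there? The two forming bonds have made 21% of their change in bond order at the transition state, on average: by that measure (under 40% early, over 60% late) it is early; where it lies on the way, in per cent of the stretch, is another measure. Which of them has come further? At the transition state, N5-C2 and N4-C8 are about equally far along.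

How high is the transition state? The path has a barrier that comes to 22.3 kcal/mol in electronic energy above the complex of the two partners at B3LYP-D3(BJ)/def2-SVP in the gas phase. A second calculation on the same geometry gives a barrier that comes to 25.8 kcal/mol in electronic energy above the complex of the two partners at ωB97M-V/def2-TZVP//B3LYP-D3(BJ)/def2-SVP in the gas phase.

Do N5-C2 and N4-C8 change together or one after the other? Along the path N4-C8 and N5-C2 change together. And where is each of them half changed? N5-C2 is half changed at 57% of the stretch of the path in which the bonds change, and N4-C8 is half changed at 56% of that stretch.

Now look again at N5, C2, N4 and C8. The point at 75% of the stretch of the path in which the bonds change has an electronic energy at B3LYP-D3(BJ)/def2-SVP in the gas phase of 13.3 kcal/mol below the complex of the two partners, with 1.70 Å for N5-C2 (bond order 0.89), 1.68 Å for N4-C8 (0.93). The path goes on beyond the point at 75% of that stretch: the energy there is still 54.0 kcal/mol above the minimum at the product end of the path. The step has a -67.3 kcal/mol reaction energy in electronic energy between the minima at the two ends of the path at B3LYP-D3(BJ)/def2-SVP in the gas phase.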